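Let us start with what is drawn. On one side we have `Br[C:6]#[N+:9][O-:2]`: a linear unit of three atoms, C6, N9 and O2, with a bromine on C6, a formal positive charge on N9 and a formal negative charge on O2. On the other side we have `O=C[C:8](Cl)=[CH2:3]`: an alkene whose C3 is a bare methylene end, while C8 carries both a chlorine and the aldehyde group. In the product `O=C[C@@:8]1(Cl)[O:2][N:9]=[C:6](Br)[CH2:3]1` the bond C6-C3 forms and the bond O2-C8 forms. The triple bond C6-N9 drops to a double bond. The double bond C3-C8 drops to a single bond. At the transition state the reacting atoms form a ring of five atoms, and the shape of the enal is s-cis.

What would one say before any number? The forecaster reasoned that two pi bonds are traded for two sigma bonds and that nothing has to be broken outright. It expected a strongly negative reaction energy, which it thought would be offset in part by the new ring and by the lost conjugation of the enal. For the barrier, the forecaster argued that the aldehyde group should lower the empty orbital of the alkene and that the orbital match with the brominated partner should be decent. It expected the making of a carbon at C8 with four substituents to cost something extra.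

Now we need an energy, and we fix our convention: what follows is electronic energy at ωB97M-V/def2-TZVP on geometries from B3LYP-D3(BJ)/def2-SVP in the gas phase wherever nothing else is named, with each barrier counted from the separated molecules. For the saddle point we then obtain a 7.9 kcal/mol barrier in electronic energy above the separated molecules at ωB97M-V/def2-TZVP//B3LYP-D3(BJ)/def2-SVP in the gas phase. On the height of the climb: the blind forecast of 12.0 kcal/mol for the barrier in electronic energy above the separated molecules at ωB97M-V/def2-TZVP//B3LYP-D3(BJ)/def2-SVP in the gas phase lies 4.1 kcal/mol over the calculated value. The other side of the profile is a reaction energy in electronic energy between the separate, relaxed molecules of the two sides at ωB97M-V/def2-TZVP//B3LYP-D3(BJ)/def2-SVP in the gas phase that comes to -57.5 kcal/mol. The blind forecast of -45.0 kcal/mol for the reaction energy in electronic energy between the separate, relaxed molecules of the two sides at ωB97M-V/def2-TZVP//B3LYP-D3(BJ)/def2-SVP in the gas phase lies 12.5 kcal/mol over the calculated value.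

That was the bare electronic number, and the same saddle point can be quoted in other kinds of energy. Zero-point energy is the vibrational energy that a molecule keeps even in its lowest vibrational state. With this term, going from electronic energy to electronic energy with zero-point energy at B3LYP-D3(BJ)/def2-SVP in the gas phase moves the barrier, counted from the separated molecules, by 0.7 kcal/mol, which counts as about the same. For the next kind, going from electronic energy to enthalpy at B3LYP-D3(BJ)/def2-SVP in the gas phase moves the barrier, counted from the separated molecules, by 0.0 kcal/mol, which counts as about the same. The step after that is another matter: going from electronic energy to free energy (harmonic, 1 atm) at B3LYP-D3(BJ)/def2-SVP in the gas phase raises the barrier, counted from the separated molecules, by 12.6 kcal/mol. We write on the board a 20.4 kcal/mol barrier in free energy (harmonic, 1 atm) above the separated molecules at ωB97M-V/def2-TZVP//B3LYP-D3(BJ)/def2-SVP in the gas phase. Treating the low modes in the other way, the calculation gives a 20.5 kcal/mol barrier in free energy (low modes after Grimme, 1 atm) above the separated molecules at ωB97M-V/def2-TZVP//B3LYP-D3(BJ)/def2-SVP in the gas phase. What remains is the standard state, and there we have an 18.5 kcal/mol barrier in free energy (harmonic, 1 M) above the separated molecules at ωB97M-V/def2-TZVP//B3LYP-D3(BJ)/def2-SVP in the gas phase.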